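`[Pd+:4](<-[P:2](C1CCCCC1)(C1CCCCC1)C1CCCCC1)(<-[OH:5][B-:1](O)(O)[c:3]1cccs1)[c:6]1c(n(c(n(c1)[C@H]1C[C@@H]([C@@H](CO)O1)O)=O)/C=C/C=O)=O`

On both sides of this step the metal keeps its phosphorus P2, its ring carbon C6 and its oxygen O5: `[Pd+:4](<-[P:2](C1CCCCC1)(C1CCCCC1)C1CCCCC1)(<-[OH:5][B-:1](O)(O)[c:3]1cccs1)[c:6]1c(n(c(n(c1)[C@H]1C[C@@H]([C@@H](CO)O1)O)=O)/C=C/C=O)=O>>[Pd:4]([c:3]1sccc1)([c:6]1cn(c(n(c1=O)/C=C/C=O)=O)[C@@H]1O[C@@H]([C@H](C1)O)CO)(<-[OH:5][B:1](O)O)<-[P:2](C1CCCCC1)(C1CCCCC1)C1CCCCC1`. Pd4 carries tricyclohexylphosphine through P2. C6 belongs to a six-membered uracil-type ring, which carries a five-membered sugar ring on one nitrogen and a chain ending in an aldehyde on the other. The sugar ring and the aldehyde chain stay untouched throughout. What happens here is a transmetalation from boron to palladium. On the boron side, B1 holds the thienyl group through C3 and carries three oxygens, and O5 is the one that links it to Pd4. At the start C3 is bound to B1 and already reaches the fourth site on Pd4. The neural network potential OrbMol v2 gave both energies and geometries. Pd4-C3 forms and C3-B1 breaks. Only this step of the coupling was computed, starting from the bound boronate.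

The forecaster, who saw only the drawing, took C3 as a loose contact on the cationic metal and reasoned that most of the reorganisation was already paid for at the start. The electron-rich thienyl group on anionic B1 faced an electrophilic metal, made hungrier by the electron-poor ring on C6, and the long, polarised C3-B1 bond seemed to promise a modest barrier, even with C3 ending opposite the strongly donating phosphine. As the group moved, the forecaster pictured B1 relaxing to trigonal and the charge separation between metal and boron collapsing, a neutralisation strongly rewarded in the gas phase. A real metal-carbon sigma bond would replace a weak contact, and although the dative link from O5, opposite C6, would weaken, the forecaster judged the step clearly downhill. The product, in this view, was a neutral diorganopalladium species with boric acid held by O5. Because the step looked exothermic and the contact pre-formed, the forecaster placed the saddle point fairly early, with Pd4-C3 already near bonding and C3-B1 only moderately stretched.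

The potential approximates ωB97M-V in def2-TZVPD. The energies come first. The scale is gas-phase electronic energy, from the starting form. The path climbs to a saddle point 7.7 kcal/mol above the start. The path started from one initial conformer. For the barrier the guess stood at 9.0 kcal/mol, 1.3 kcal/mol too high. The second minimum sits 3.4 kcal/mol below the first, and the profile gives a return barrier of 11.1 kcal/mol. For the end minus the start the forecast came to -20.0 kcal/mol, 16.6 kcal/mol too low.

Now the bonds themselves. Pd4-C3 goes from 2.33 Å before the step to 2.14 Å in the transition state and to 2.03 Å after the step. For the forming bond at the transition state the guess was 2.25 Å, 0.11 Å too long. C3-B1 passes from 1.66 Å before the step to 1.99 Å at the saddle. For the breaking bond at the transition state the forecast stood at 1.85 Å, 0.14 Å too short. B1-O5 is 1.54 Å before the step, 1.47 Å at the transition state and 1.40 Å after the step, and Pd4-O5 is 2.13 Å before the step and 2.16 Å at the saddle. The bridge around C3 and the shape at boron complete the picture. The angle Pd4-C3-B1 is 85° before the step and 78° at the saddle. Before the step the total of the angles between the oxygens at B1 is 330°, at the transition state 342°, after the step 360°. Pd4-C6 keeps the value 1.97 Å from start to end. At the transition state the four atoms on Pd4 pair off, C3 across from P2 and O5 across from C6.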